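`C=C[C:7]#[N+:5][O-:1].O=[N+]([O-])/[CH:8]=[CH:9]/C1CC1`

Five atoms make up the ring in which the bonds change: C7, N5 and O1 of the nitrile oxide `C=C[C:7]#[N+:5][O-:1]`, and C8 and C9 of the nitroalkene `O=[N+]([O-])/[CH:8]=[CH:9]/C1CC1`. The nitrile oxide offers a carbon end, C7, and an oxygen end, O1. The vinyl group on C7 stays outside the ring. The alkene offers two different carbons: C8 carries the nitro group and C9 carries the cyclopropyl ring. Both groups are carried along on their carbons, and all atoms of both molecules end up in the product.

Two ways of joining these atoms are open. On the nitro-bearing carbon at carbon path, C7-C8 forms and O1-C9 forms, as in `C=C[C:7]#[N+:5][O-:1].O=[N+]([O-])/[CH:8]=[CH:9]/C1CC1>>C=C[C:7]1=[N:5][O:1][C@H:9](C2CC2)[C@H:8]1[N+](=O)[O-]`. On the nitro-bearing carbon at oxygen path the pairing is swapped: C7-C9 forms and O1-C8 forms, as in `C=C[C:7]#[N+:5][O-:1].O=[N+]([O-])/[CH:8]=[CH:9]/C1CC1>>C=C[C:7]1=[N:5][O:1][C@H:8]([N+](=O)[O-])[C@H:9]1C1CC1`. Either way, C8-C9 drops to a single bond and C7-N5 drops to a double bond. Each product is a five-membered ring. Walking round it from the carbon end, the atoms run C7, N5, O1, C9, C8 on the nitro-bearing carbon at carbon path, and C7, N5, O1, C8, C9 on the nitro-bearing carbon at oxygen path. For someone planning a synthesis, the difference lies in where the nitro group ends up: next to C7 or next to O1.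

The practical questions are plain. How far have the new bonds come at each transition state? How high is each barrier? Which pairing comes out with the smaller barrier, and by how much? What tells the two transition states apart?

Now to the saddle points. By bond order is meant the Wiberg bond order in the IAO basis, by charge the IAO charge, at B3LYP-D3(BJ)/def2-SVP. As for where they stand on the way from the starting molecules to the ring, the transition state is early in both paths. One pairing of new bonds comes out as C7-C8 at 2.19 Å and O1-C9 at 2.23 Å at the transition state of the nitro-bearing carbon at carbon path. The swapped pairing has C7-C9 at 2.10 Å and O1-C8 at 2.30 Å at the transition state of the nitro-bearing carbon at oxygen path.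

Those are the shapes, and the energies come next. Unless something else is named, an energy here is an electronic energy at ωB97M-V/def2-TZVP on geometries from B3LYP-D3(BJ)/def2-SVP in the gas phase, and a barrier is counted from the separated molecules. For the two barriers, from the nitro-bearing carbon at oxygen path to the nitro-bearing carbon at carbon path the barrier in electronic energy above the separated molecules at ωB97M-V/def2-TZVP//B3LYP-D3(BJ)/def2-SVP in the gas phase goes down by 3.7 kcal/mol, from 15.7 kcal/mol to 12.0 kcal/mol. On these numbers, the nitro-bearing carbon at carbon path is favoured over the nitro-bearing carbon at oxygen path, of the paths computed.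

What tells the two transition states apart? Start with the new bonds, each path on its own. At the transition state of the nitro-bearing carbon at carbon path, C7-C8 and O1-C9 are about equally far along. For the swapped pairing, at the transition state of the nitro-bearing carbon at oxygen path, O1-C8 is less advanced than C7-C9.

Next comes C7, the atom of the nitrile oxide that makes a carbon-carbon bond on both paths. The charge on C7 at the transition state of the nitro-bearing carbon at oxygen path, 0.06 e, and that at the transition state of the nitro-bearing carbon at carbon path, 0.05 e, are about the same. The oxygen end and the two alkene carbons carry a charge of -0.30 e on O1 at the transition state of the nitro-bearing carbon at carbon path, a charge of -0.15 e on C8 and a charge of -0.05 e on C9. On the other path the same three atoms carry a charge of -0.28 e on O1 at the transition state of the nitro-bearing carbon at oxygen path, a charge of -0.13 e on C9 and a charge of -0.09 e on C8.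

What of the two ring products themselves? The reaction energy in electronic energy between the separate, relaxed molecules of the two sides at ωB97M-V/def2-TZVP//B3LYP-D3(BJ)/def2-SVP in the gas phase on the nitro-bearing carbon at carbon path, -47.6 kcal/mol, is higher than that on the nitro-bearing carbon at oxygen path, -48.8 kcal/mol.

A second pair of barriers belongs beside the pair already given: the barrier in electronic energy above the separated molecules at B3LYP-D3(BJ)/def2-SVP in the gas phase on the nitro-bearing carbon at oxygen path, 11.2 kcal/mol, is higher than that on the nitro-bearing carbon at carbon path, 7.3 kcal/mol.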